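Two bonds have to be made and two broken in `CN1C[C:3](=O)[CH:4]1O.C[NH:9]C>>CN(C[C:3](=O)[N:9](C)C)[CH2:4]O`: N9-C3 and C4-H9 form, N9-H9 and C4-C3 break. Let us read the drawing slowly. The left-hand molecule is a four-membered ring made of a nitrogen bearing a methyl group, a methylene carbon, the carbonyl carbon C3, and C4. That C4 is bonded to the ring nitrogen and carries a hydroxyl group. In the other molecule, N9 bears two methyl groups and H9. On the right of the arrow the ring is gone. C3 keeps its carbonyl oxygen and now carries N9, as part of a dimethylamide group, while C4 carries the former H9 beside its hydroxyl group and its nitrogen. So N9 and H9 part company in the same step, N9 going to C3 and H9 going to C4.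

At the saddle point the reacting atoms N9, H9, C4 and C3 form a ring of four atoms. We have that saddle point, and the minima on both sides, optimised at B3LYP-D3(BJ)/def2-SVP, and every other level we consider is a single point on those geometries. How high does the saddle point stand above the separated molecules? And how far does that number differ from level to level?

What follows is electronic energy at B3LYP-D3(BJ)/def2-SVP in the gas phase wherever nothing else is named, with each barrier counted from the separated molecules. We write up the shifts ahead of the barriers themselves, beginning with the dispersion term in the geometry's own level. At B3LYP-D3(BJ)/def2-SVP, in electronic energy, the D3(BJ) dispersion term lowers the barrier, counted from the separated molecules, by 8.3 kcal/mol. Next we swap both functional and basis set, and in electronic energy in the gas phase, the change from B3LYP-D3(BJ)/def2-SVP to M06-2X/def2-TZVP//B3LYP-D3(BJ)/def2-SVP raises the barrier, counted from the separated molecules, by 4.2 kcal/mol. For the last level on the board, in electronic energy in the gas phase, the change from B3LYP-D3(BJ)/def2-SVP to ωB97M-V/def2-TZVP//B3LYP-D3(BJ)/def2-SVP raises the barrier, counted from the separated molecules, by 5.7 kcal/mol.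

With the shifts written up, we put the barriers beside them, in the same order of levels: the barrier in electronic energy above the separated molecules in the gas phase, always with the saddle point and the minima on both sides as optimised at B3LYP-D3(BJ)/def2-SVP, comes to 34.2 kcal/mol at B3LYP-D3(BJ)/def2-SVP, 42.5 kcal/mol at B3LYP/def2-SVP, 38.4 kcal/mol at M06-2X/def2-TZVP and 39.9 kcal/mol at ωB97M-V/def2-TZVP.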